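I start with the drawing. Here is the step as drawn: `C1CC1[C:1]#[N+:3][O-:9].CN(C)[C:7]#[C:5]C>>CN(C)[c:7]1[o:9][n:3][c:1](C2CC2)[c:5]1C`. C1 carries a cyclopropyl ring and sits in a triple bond to N3, which carries O9. N3 bears a formal plus charge and O9 a formal minus charge. On the other molecule, C7 carries a dimethylamino group and C5 carries a methyl group, with a triple bond between them. So C1-C5 and O9-C7 must form. The product holds a ring of five atoms.

The step drawn here, read from left to right, is a 1,3-dipolar cycloaddition of a nitrile oxide to an alkyne.

I turn to a blind forecast made from the structures alone. The forecaster reasoned that the dimethylamino group would push electron density through the triple bond onto C5. It reasoned that C1 would be the electrophilic end of the dipole and that O9 would be its nucleophilic end. The forecaster argued that this polarity match should bring the barrier down. It thought the cyclopropyl group and the methyl group would add only minor effects. A low barrier above the complex was expected. The forecaster reasoned that two pi bonds would give way to two sigma bonds and an aromatic ring. A very exothermic step was expected.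

I need energies now. Here the level is ωB97M-V/def2-TZVP//B3LYP-D3(BJ)/def2-SVP in the gas phase, energies are told in electronic energy and a barrier is measured from the complex of the two partners, save where something else is named. The calculation gives a barrier of 17.4 kcal/mol in electronic energy above the complex of the two partners at ωB97M-V/def2-TZVP//B3LYP-D3(BJ)/def2-SVP in the gas phase. The blind forecast of 8.0 kcal/mol for the barrier in electronic energy above the complex of the two partners at ωB97M-V/def2-TZVP//B3LYP-D3(BJ)/def2-SVP in the gas phase came out 9.4 kcal/mol too low.

I move from the bare electronic energy one kind at a time. Zero-point energy brings me to a barrier of 17.6 kcal/mol in electronic energy with zero-point energy above the complex of the two partners at ωB97M-V/def2-TZVP//B3LYP-D3(BJ)/def2-SVP in the gas phase. Enthalpy gives a barrier of 16.4 kcal/mol in enthalpy above the complex of the two partners at ωB97M-V/def2-TZVP//B3LYP-D3(BJ)/def2-SVP in the gas phase. Free energy comes next, with a barrier of 20.6 kcal/mol in free energy (harmonic, 1 atm) above the complex of the two partners at ωB97M-V/def2-TZVP//B3LYP-D3(BJ)/def2-SVP in the gas phase. Grimme's treatment of low modes gives each vibration an entropy between that of a harmonic oscillator and that of a free rotor, and the softer the vibration, the closer to the rotor, while zero-point energy and enthalpy stay harmonic. That treatment yields a barrier of 19.4 kcal/mol in free energy (low modes after Grimme, 1 atm) above the complex of the two partners at ωB97M-V/def2-TZVP//B3LYP-D3(BJ)/def2-SVP in the gas phase. Switching the standard state, I get a barrier of 20.6 kcal/mol in free energy (harmonic, 1 M) above the complex of the two partners at ωB97M-V/def2-TZVP//B3LYP-D3(BJ)/def2-SVP in the gas phase and a barrier of 19.4 kcal/mol in free energy (low modes after Grimme, 1 M) above the complex of the two partners at ωB97M-V/def2-TZVP//B3LYP-D3(BJ)/def2-SVP in the gas phase.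

Next I keep the same geometries and change only the level. The barrier in electronic energy above the complex of the two partners in the gas phase, always with the saddle point and the minima on both sides as optimised at B3LYP-D3(BJ)/def2-SVP, comes to 13.9 kcal/mol at B3LYP-D3(BJ)/def2-SVP, 18.1 kcal/mol at ωB97X-D/def2-SVP, 18.4 kcal/mol at ωB97X-D/def2-TZVP and 17.4 kcal/mol at ωB97M-V/def2-TZVP. I check each functional against the geometry's own level. In electronic energy in the gas phase, the change from B3LYP-D3(BJ)/def2-SVP to ωB97X-D/def2-SVP//B3LYP-D3(BJ)/def2-SVP raises the barrier, counted from the complex of the two partners, by 4.2 kcal/mol. In electronic energy in the gas phase, the change from B3LYP-D3(BJ)/def2-SVP to ωB97X-D/def2-TZVP//B3LYP-D3(BJ)/def2-SVP raises the barrier, counted from the complex of the two partners, by 4.5 kcal/mol.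

Where does the step lead? The step shows a reaction energy of -76.2 kcal/mol in electronic energy between the minima at the two ends of the path at B3LYP-D3(BJ)/def2-SVP in the gas phase. I also note a reaction energy of -82.6 kcal/mol in electronic energy between the minima at the two ends of the path at ωB97M-V/def2-TZVP//B3LYP-D3(BJ)/def2-SVP in the gas phase. The blind forecast of -71.0 kcal/mol for the reaction energy in electronic energy between the minima at the two ends of the path at ωB97M-V/def2-TZVP//B3LYP-D3(BJ)/def2-SVP in the gas phase came out 11.6 kcal/mol too high.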